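What happens when this bromofuran meets cyanoacetylene, and how high is the barrier on the way?

The bonds change in a ring of six reacting atoms at the saddle point, and the reaction that brings those atoms into place is `Br[c:1]1o[cH:7][cH:3][cH:9]1.N#C[C:6]#[CH:5]>>N#C[C:6]1=[CH:5][C@:1]2(Br)O[C@H:7]1[CH:3]=[CH:9]2`. The step drawn here, read from left to right, is a Diels-Alder reaction with an alkyne as the dienophile.

Going round that ring, the six reacting atoms are C1, C9, C3, C7, C6 and C5. Let us take the two molecules in turn. The diene is `Br[c:1]1o[cH:7][cH:3][cH:9]1`, a five-membered furan ring made of one oxygen and four carbons. C1 stands next to the oxygen and carries the bromine. C7 stands on the other side of the oxygen and carries a hydrogen. C9 and C3 are the inner pair of the diene, each with its own hydrogen, and C1 and C7 are its two ends. The dienophile is `N#C[C:6]#[CH:5]`, and C5 and C6 are the two carbons of its triple bond. C5 is the terminal carbon and carries a hydrogen, while C6 carries the cyano group.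

Two bonds form. C1-C5 joins the bromine-bearing end of the diene to the hydrogen-bearing carbon of the alkyne, and C7-C6 joins the other end of the diene to the carbon with the cyano group. No bond breaks. Inside the old furan ring, C9-C3 rises to a double bond, while C1-C9 and C3-C7 drop to single bonds. In the alkyne, C5-C6 drops from a triple to a double bond.

What is new in the product, `N#C[C:6]1=[CH:5][C@@:1]2(Br)[CH:9]=[CH:3][C@@H:7]1O2`, is a bicycle: the oxygen now bridges C1 and C7, which have become saturated bridgehead carbons, with the bromine on C1 and the cyano group on the new double bond at C6.

B3LYP-D3(BJ)/def2-SVP, gas phase, for energies, geometries and harmonic frequencies alike; in this class two molecules meet at the saddle point, and both barriers count from the separated molecules. The energy that vibrations keep at absolute zero, the zero-point energy, differs between starting point and saddle point: that difference is added. 17.4 kcal/mol in electronic energy, 17.9 kcal/mol with zero-point energy: a correction of +0.5 kcal/mol. 78 reactions counted for the class: a median correction of +1.0 kcal/mol, four in five between +0.6 kcal/mol and +1.2 kcal/mol. For a further reaction of the class: its electronic barrier plus 1.0 kcal/mol, margin 0.4 kcal/mol: enough in at least four of five counted reactions. For this reaction the sum is 18.4 kcal/mol, the computed barrier 17.9 kcal/mol: a gap of 0.5 kcal/mol, outside the margin.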